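`CC(C)/[CH:1]=[CH:3]/[CH2:5][SiH3:9]>>CC(C)[C@H:1]([CH:3]=[CH2:5])[SiH3:9]`

`FC(F)(F)c1ccc(/[CH:1]=[CH:3]/[CH2:5][SiH3:9])cc1>>FC(F)(F)c1ccc([C@@H:1]([CH:3]=[CH2:5])[SiH3:9])cc1`

Each of the two reactions drawn here, read from left to right, is a 1,3-silyl shift of an allylsilane.

The single change between the two structures is the group on C1: an isopropyl group in the isopropyl member, and in the 4-(trifluoromethyl)phenyl member a benzene ring whose trifluoromethyl group stands para to C1. The rest of the chain is shared. Each reactant is an open chain in which C1 and C3 are joined by a double bond, C3 is bonded to the methylene carbon C5, and C5 carries a silyl group through its silicon atom, Si9. In both reactions the Si9-C1 bond forms and the Si9-C5 bond breaks; C3-C1 drops to a single bond and C5-C3 rises to a double bond. The varied group sits directly on a reacting atom: C1 is the carbon that takes up the silicon. In the isopropyl member the bond to C1 comes from the central carbon of the isopropyl group, and in the 4-(trifluoromethyl)phenyl member from a ring carbon. Each product is an isomer of its reactant and again an allylsilane: C1 carries a hydrogen, the silyl group, the varied group and a vinyl group built from C3 and C5, with C5 as the terminal methylene carbon. C1 is a stereocentre in each product, drawn as a single enantiomer.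

The zero of both barriers is the reactant at its lowest located minimum; at 1.0 kcal/mol or less a gap counts as too close to call; the level and the medium stay the same throughout: B3LYP-D3(BJ)/def2-SVP, in the gas phase; one set of geometries, from B3LYP-D3(BJ)/def2-SVP, serves both kinds of energy, and the harmonic frequencies come from there too; a free energy here means 298.15 K and an ideal gas at 1 atm for every molecule.

The isopropyl member's barrier stands at 51.0 kcal/mol and the 4-(trifluoromethyl)phenyl member's at 47.5 kcal/mol in electronic energy; between the two lies a gap of 3.5 kcal/mol, the 4-(trifluoromethyl)phenyl member being the lower.

For the isopropyl member the barrier in free energy is 51.4 kcal/mol, for the 4-(trifluoromethyl)phenyl member it is 48.1 kcal/mol, a gap of 3.3 kcal/mol with the 4-(trifluoromethyl)phenyl member as the lower.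

Between electronic energy and free energy the two barriers move by +0.4 kcal/mol (the isopropyl member) and +0.6 kcal/mol (the 4-(trifluoromethyl)phenyl member); with its sign, as the 4-(trifluoromethyl)phenyl member's barrier less the isopropyl member's, the gap reads -3.5 kcal/mol and then -3.3 kcal/mol: a move of 0.2 kcal/mol.

Across 257 counted pairs of 198 reactions in this class, a gap moves by 0.3 kcal/mol in the median where a barrier moves by 0.4 kcal/mol (sizes alone), and by 0.6 kcal/mol or less in eight pairs of ten; counted over the 166 pairs whose gap is called in electronic energy: the same order in free energy in 153, the other order in none, too close to call in 13; this pair is one of those counted.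

If a further pair of this class is in question, carry the gap over from electronic energy to free energy unchanged and allow 0.6 kcal/mol, which covers eight cases of ten; a barrier by itself moves by 0.4 kcal/mol in the median, more than a gap (0.3 kcal/mol) but less than twice as far; what is counted is what the change of the kind of energy does to a pair's gap, not the error of the harmonic treatment.

Here the gap moves by 0.2 kcal/mol, which is within the allowance of 0.6 kcal/mol; the order of the two holds, with the 4-(trifluoromethyl)phenyl member the lower in electronic energy as in free energy.

How often such an estimate holds was counted on some computed cases of the class; for further cases it may hold less often.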